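The methyl member: `COC(=O)[CH:6]=[N+:4]=[N-:8].C[C:3]#[CH:2]>>COC(=O)[C@H:6]1[N:4]=[N:8][C:3](C)=[CH:2]1`

The isopropyl member: `COC(=O)[CH:6]=[N+:4]=[N-:8].CC(C)[C:3]#[CH:2]>>COC(=O)[C@@H:6]1[N:4]=[N:8][C:3](C(C)C)=[CH:2]1`

The two reactions shown share their class: either one, taken from left to right as drawn, is a 1,3-dipolar cycloaddition of a diazo compound to an alkyne.

The methyl member carries a methyl group on C3 of the alkyne, the isopropyl member an isopropyl group in that place, and this is the single change between the two. On the left-hand side of each stand two separate molecules. One is a diazo compound whose carbon C6 bears the ester group and is joined to N4, with N8 at the end of the chain. The other is a terminal alkyne, with C2 triply bonded to C3. On the right-hand side of each stands one molecule, a ring of five atoms running C6, N4, N8, C3, C2 and back to C6, with the ester group on C6. Two bonds are new there: C6-C2 and N8-C3 form. No link between two atoms is gone altogether, but C6-N4 drops to a single bond, C2-C3 is now a double bond, and the formal charges drawn on N4 and N8 are gone. The changed group sits directly on C3, an atom whose bonds change: on the left on an alkyne carbon, on the right on a ring carbon that holds the new bond to N8.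

The structures of reactants and products were optimised once, at B3LYP-D3(BJ)/def2-SVP, and both levels use them; both reaction energies are defined alike: the difference between the separate, relaxed molecules of the two sides, with the left-hand side subtracted; gas phase and electronic energy are common to the four reaction energies; which member has the lower, that is the more negative, reaction energy is said only for differences above 1.0 kcal/mol.

The methyl member has a reaction energy of -42.5 kcal/mol at M06-2X/def2-TZVP, the isopropyl member one of -43.6 kcal/mol: a difference of 1.1 kcal/mol, and the isopropyl member lies lower.

At ωB97M-V/def2-TZVP the methyl member shows a reaction energy of -47.9 kcal/mol, the isopropyl member one of -49.0 kcal/mol; the isopropyl member's reaction energy is the lower of the two, by 1.1 kcal/mol.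

The difference, the isopropyl member's reaction energy less the methyl member's, is itself a reaction energy: that of a formal exchange, the isopropyl member's reaction run forwards and the methyl member's run backwards.

The shifts from M06-2X/def2-TZVP to ωB97M-V/def2-TZVP are -5.4 kcal/mol (the methyl member) and -5.4 kcal/mol (the isopropyl member): the difference stays at -1.1 kcal/mol, the same to the tenth.

For this class the count runs over 566 pairs, which draw on 491 reactions: by size, reaction energies shift by 5.2 kcal/mol in the median and differences change by 0.4 kcal/mol; eight in ten differences change by no more than 0.7 kcal/mol; 446 pairs can be ranked at M06-2X/def2-TZVP, and at ωB97M-V/def2-TZVP the ranking is unchanged in 436, reversed in none and lost, as too close, in 10; this pair was itself counted for the class.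

Looking ahead to the next pair of this class, the difference at ωB97M-V/def2-TZVP can be put equal to the one at M06-2X/def2-TZVP, a rule that is off by 0.7 kcal/mol or less eight times out of ten; the ranking is kept in 436 of 446 ranked pairs; a difference changes by 0.4 kcal/mol in the median, a reaction energy on its own shifts by 5.2 kcal/mol: at least twice as much; the 0.7 kcal/mol reflects how the differences scatter, not how accurate either level is.

In this pair the difference is the same to the tenth at both settings, within the rule's 0.7 kcal/mol; and the isopropyl member keeps the lower reaction energy from M06-2X/def2-TZVP to ωB97M-V/def2-TZVP.

How often such an estimate holds was counted on some computed cases of the class; for further cases it may hold less often.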